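The forecaster had the drawn structures, the bonds that change, the level and the medium, and it saw none of the calculation's numbers. The drawing it worked from was this: `c1(cc([CH:8]=[O:1])cc2c1CC(C)(C)O2)Oc1ccccc1.O1CC[C:6](=[CH:9]C1)[N:10]1[C@@H](CCC1)[C:4](=O)[OH:3]>>c1([C@H:8]([OH:1])[C@@H:9]2COCC/[C:6]2=[N+:10]2\[C@H]([C:4](=O)[O-:3])CCC2)cc(c2c(OC(C2)(C)C)c1)Oc1ccccc1`. As drawn, the step is an addition of a proline enamine to an aldehyde.

In the reactants C8 is the aldehyde carbon, double-bonded to O1 and attached to the ring that carries the phenoxy group. C9 is a ring carbon double-bonded to C6, and C6 carries the proline nitrogen N10. The carboxylic acid on the proline ring holds H3 on O3. In the product C8 and C9 are joined, the former H3 sits on O1 as an alcohol, O3 belongs to a carboxylate, and N10 bears a positive charge. Two bonds form, C8-C9 and O1-H3, and one breaks, H3-O3. C6-C9 falls to a single bond, N10-C6 rises to a double bond, and C8-O1 becomes single.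

The forecaster reasoned that separating charge would be costly in the gas phase, so the proton should stay close behind the forming carbon-carbon bond. It argued that a developing alkoxide on O1 would be very basic and would pull H3 across. The forecaster concluded that H3 should be roughly shared or somewhat past the midpoint at the transition state. The forecaster judged the aryl aldehyde somewhat less electrophilic than an aliphatic one, and it reasoned that conjugation with the ring would be lost on attack. It also thought that the ring oxygen near C9 would slightly reduce the nucleophilicity of the enamine. The forecaster concluded that both points should give a later transition state with a tight C8-C9 contact. For the barrier, the forecaster assumed that the acid-to-carbonyl interaction would stabilise the partners before reaction. It expected poor stabilisation of the charge-separated saddle point in the gas phase, and it reasoned that the loss of soft modes on tightening would add to the free energy.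

The source of both geometries and energies is OrbMol v2 (a neural network potential). Throughout, barriers count from the complex of both partners, as gas-phase free energy (Grimme's treatment of low modes, at 298 K and 1 atm).

The computation shows a barrier of 14.4 kcal/mol for this step. The blind guess of 17.0 kcal/mol for the barrier came out 2.6 kcal/mol too high. The product side comes with a reaction energy that comes to 4.5 kcal/mol from start to end of the path. A single arrangement and conformer of the partners was followed, and a lower one may exist.

Now the new carbon-carbon bond. The product has a C8-C9 length of 1.58 Å at the path's product end, and the optimised saddle point has C8-C9 at 1.94 Å in the transition structure. The guess of 2.00 Å for C8-C9 was 0.06 Å too long.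

GFN2-xTB yielded the Wiberg bond orders. The new carbon-carbon bond carries a bond order of 0.46 for C8-C9 in the transition structure. The enamine unit shows a bond order of 1.29 for C6-C9 and a bond order of 1.41 for N10-C6. The two carbon-oxygen bonds show a bond order of 1.38 for C8-O1 and a bond order of 1.28 for O3-C4.

That leaves the proton. H3 carries a bond order of 0.58 for H3-O3 and a bond order of 0.25 for O1-H3. The acid on the reactant side has H3-O3 at 0.98 Å at the reactant end of the path, and the alcohol in the product has an O1-H3 separation of 0.99 Å at the end of the path. H3-O3 at the transition state, 1.08 Å, is shorter than O1-H3, 1.37 Å. The blind forecast of 1.25 Å for O1-H3 at the transition state ended up 0.12 Å too short. The potential was fitted to ωB97M-V with def2-TZVPD. To match DFT on steps of this kind, the energy of the saddle point was lowered by three tenths of a kcal/mol.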